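Student: How high is the barrier for this double hydrogen transfer, and what happens to that number at other levels of theory?

Tutor: Let us begin with the drawing, `CN(C)[NH:2]O.[H]/[N:1]=[N:4]/[OH:6]>>CN(C)[NH:2]O.[NH2:1][N:4]=[O:6]`. In `CN(C)[NH:2]O`, N2 carries H2 and a hydroxyl group, and its third neighbour is the nitrogen of the dimethylamino group. In `[H]/[N:1]=[N:4]/[OH:6]`, N1 carries one hydrogen and a double bond to N4, while N4 carries O6, and H6 sits on O6.

Now compare the two sides. H2 passes from N2 to N1, and H6 passes from O6 to N2. N1-H2 and N2-H6 are the two new bonds, while N2-H2 and H6-O6 break. N4-O6 rises to a double bond, and N1-N4 drops to a single bond. The products are `CN(C)[NH:2]O`, with the former H6 on N2, and `[NH2:1][N:4]=[O:6]`, with the former H2 on N1. At the saddle point, N2, H2, N1, N4, O6 and H6 form a ring of six atoms.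

The saddle point and the minima on both sides were optimised at B3LYP-D3(BJ)/def2-SVP, and every other level here is a single point on those geometries. So there are three questions to ask. How high is the saddle point? What is the energy balance of the two sides? How far do these numbers shift from level to level?

Let us take the geometry's own level to start with. Unless something else is named, an energy here is an electronic energy at B3LYP-D3(BJ)/def2-SVP in the gas phase, and a barrier is counted from the separated molecules. The calculation finds a barrier of 0.6 kcal/mol in electronic energy above the separated molecules at B3LYP-D3(BJ)/def2-SVP in the gas phase. For the two sides, it yields a reaction energy of -3.0 kcal/mol in electronic energy between the separate, relaxed molecules of the two sides at B3LYP-D3(BJ)/def2-SVP in the gas phase.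

Now take a single point on the same geometries. This one brings a barrier of 5.4 kcal/mol in electronic energy above the separated molecules at B3LYP/def2-SVP//B3LYP-D3(BJ)/def2-SVP in the gas phase. For the two sides, it brings a reaction energy of -3.0 kcal/mol in electronic energy between the separate, relaxed molecules of the two sides at B3LYP/def2-SVP//B3LYP-D3(BJ)/def2-SVP in the gas phase. Going from B3LYP-D3(BJ)/def2-SVP to B3LYP/def2-SVP//B3LYP-D3(BJ)/def2-SVP, in electronic energy in the gas phase, raises the barrier, counted from the separated molecules, by 4.8 kcal/mol.

One more single point remains. Here the saddle point stands at a barrier of 10.4 kcal/mol in electronic energy above the separated molecules at ωB97M-V/def2-TZVP//B3LYP-D3(BJ)/def2-SVP in the gas phase. The two sides are separated by a reaction energy of -0.5 kcal/mol in electronic energy between the separate, relaxed molecules of the two sides at ωB97M-V/def2-TZVP//B3LYP-D3(BJ)/def2-SVP in the gas phase. Going from B3LYP-D3(BJ)/def2-SVP to ωB97M-V/def2-TZVP//B3LYP-D3(BJ)/def2-SVP, in electronic energy in the gas phase, raises the barrier, counted from the separated molecules, by 9.8 kcal/mol.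

One question is left: what if the count starts from the two partners lying side by side as a complex? Counted that way, the calculation has a barrier of 13.8 kcal/mol in electronic energy above the complex of the two partners at B3LYP-D3(BJ)/def2-SVP in the gas phase. Counted from the complex of the two partners the barrier in electronic energy at B3LYP-D3(BJ)/def2-SVP in the gas phase is 13.2 kcal/mol higher than counted from the separated molecules. One caution: in a basis of this size each partner borrows the other's basis functions once the two are close, which lowers the complex and the transition state by a few kcal/mol against the separated molecules (basis-set superposition).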